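How high is the barrier when this azide closes up, and what does that figure depend on?

Let us begin with what is drawn: `COC(=O)c1ccc(-c2ccc[c:7]([N:2]=[N+:8]=[N-:5])[n:6]2)cc1>>COC(=O)c1ccc(-c2ccc[c:7]3[n:2][n:8][n:5][n:6]23)cc1`. On the left, C7 carries the azide chain, which runs from N2 through N8 to the terminal N5. The ring neighbour of C7 is N6. On the far side of N6 stands a ring carbon bearing a benzene ring, and that benzene ring carries the ester group at its opposite end. So the end of the chain and the ring nitrogen are close neighbours in the drawing.

The step drawn here, read from left to right, is an azide-tetrazole ring closure.

N6-N5 is the one new bond, and no bond breaks. The product has a five-membered ring fused to the six-membered ring.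

Now look ahead, as someone would with only the structures to hand. The forecaster assumed that the chain starts with N5 turned away from N6 and that it must rotate to close. It reasoned that bending the chain and bringing N5 up to N6 would cost further energy. The forecaster argued that the ester group would pull electron density from the ring and make N6 a weaker nucleophile, so the barrier should go up. The forecaster reasoned that a second fused ring and a new nitrogen-nitrogen bond should make the closure run downhill. It judged that the electron-poor aryl group and its closeness to N5 would eat into that gain.

Now we can put figures on the climb. Unless something else is named, an energy here is an electronic energy at ωB97M-V/def2-TZVP on geometries from B3LYP-D3(BJ)/def2-SVP in the gas phase, and a barrier is counted from the reactant at its lowest located minimum. The closure has a 19.9 kcal/mol barrier in electronic energy above the reactant at its lowest located minimum at ωB97M-V/def2-TZVP//B3LYP-D3(BJ)/def2-SVP in the gas phase. On the height of the saddle point, the blind forecast of 22.0 kcal/mol for the barrier in electronic energy above the reactant at its lowest located minimum at ωB97M-V/def2-TZVP//B3LYP-D3(BJ)/def2-SVP in the gas phase was 2.1 kcal/mol too high.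

Your second question concerns the method, so keep the structures and change the level. On the geometries optimised at B3LYP-D3(BJ)/def2-SVP, the saddle point's and those of the minima on both sides, the barrier in electronic energy above the reactant at its lowest located minimum in the gas phase comes to 20.9 kcal/mol at B3LYP-D3(BJ)/def2-SVP, 23.3 kcal/mol at M06-2X/def2-TZVP, 21.2 kcal/mol at PBE0-D3(BJ)/def2-SVP, 21.8 kcal/mol at ωB97X-D/def2-TZVP and 19.9 kcal/mol at ωB97M-V/def2-TZVP.

Now compare three of these with the level of the geometries. For the first pair, in electronic energy in the gas phase, the change from B3LYP-D3(BJ)/def2-SVP to M06-2X/def2-TZVP//B3LYP-D3(BJ)/def2-SVP raises the barrier, counted from the reactant at its lowest located minimum, by 2.4 kcal/mol. For the second pair, in electronic energy in the gas phase, the change from B3LYP-D3(BJ)/def2-SVP to PBE0-D3(BJ)/def2-SVP//B3LYP-D3(BJ)/def2-SVP moves the barrier, counted from the reactant at its lowest located minimum, by 0.3 kcal/mol, which counts as about the same. In the last pair, in electronic energy in the gas phase, the change from B3LYP-D3(BJ)/def2-SVP to ωB97X-D/def2-TZVP//B3LYP-D3(BJ)/def2-SVP moves the barrier, counted from the reactant at its lowest located minimum, by 0.9 kcal/mol, which counts as about the same.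

Where does the step lead? The path ends with a reaction energy in electronic energy between the minima at the two ends of the path at B3LYP-D3(BJ)/def2-SVP in the gas phase that comes to 3.4 kcal/mol. The closure also has a reaction energy in electronic energy between the minima at the two ends of the path at ωB97M-V/def2-TZVP//B3LYP-D3(BJ)/def2-SVP in the gas phase that comes to -2.6 kcal/mol. The two sides show a reaction energy in electronic energy between the separate, relaxed molecules of the two sides at ωB97M-V/def2-TZVP//B3LYP-D3(BJ)/def2-SVP in the gas phase that comes to -2.5 kcal/mol. The blind forecast of -4.0 kcal/mol for the reaction energy in electronic energy between the separate, relaxed molecules of the two sides at ωB97M-V/def2-TZVP//B3LYP-D3(BJ)/def2-SVP in the gas phase was 1.5 kcal/mol too low, which counts as a hit.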